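Look at the drawing first: `O1N=C(N)C(=N/Nc2c(cc[c:9]c2OC[CH:5]=[CH2:4])F)/C1=N/[H]>>C1[C@@H:5]([c:9]2c(O1)c(c(F)cc2)N/N=C1\C(ON=C1N)=N\[H])[CH2:4]`. C9 is the bare ring carbon with the open valence. Its neighbour on one side carries the ether oxygen, and that oxygen holds a methylene group joined to C5. C5 is doubly bonded to C4, the end carbon of the allyl group. The nitrogen link to the heterocycle stands on the next ring carbon round from the oxygen, and the fluorine stands on the one beyond. To reach the product, C5-C9 forms and C4-C5 becomes single, which leaves the unpaired electron on C4.

What happens here is an attack of an aryl radical on an allyl group that closes a five-membered ring.

From the structures, an aryl radical with its unpaired electron in an orbital of high s character would be very reactive. A new carbon-carbon single bond at the cost of a pi bond should make the step strongly exothermic. Such a step should have an early transition state, with a long forming bond and little distortion of the alkene. The forecaster reasoned that the short tether would make the attack angle awkward. The forecaster judged that this angle would supply the main part of the electronic barrier. Freezing rotors on closing the ring should add a free-energy cost on top. The forecaster expected the tether to hold the forming bond in an early geometry.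

Both energies and geometries are those of OrbMol v2, a neural network potential. Gas-phase free energy (Grimme's treatment of low modes, 298 K, 1 atm) is meant, measured from the starting minimum.

The transition state shows a C5-C9 distance of 2.32 Å in the transition structure and C4-C5 at 1.34 Å at the saddle. The guess of 2.32 Å for C5-C9 was right to the printed digit. For comparison, the alkene bond in the starting radical appears as C4-C5 at 1.32 Å at the path's reactant end. The two bonds in the ring-closed radical appear as C5-C9 at 1.52 Å at the product end of the path and C4-C5 at 1.48 Å at the end of the path.

The height of the step is next: this closure has a barrier that comes to 2.7 kcal/mol. The blind forecast of 6.5 kcal/mol for the barrier was 3.8 kcal/mol too high. The ring closure as a whole carries a -34.2 kcal/mol reaction energy between the two end minima. A single initial conformer stands behind the barrier. The potential approximates ωB97M-V in def2-TZVPD.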